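`O=[C:2]1[O:3][CH2:8][CH:1]=[CH:4][C@H:9]1c1ccccn1>>O=[C:2]=[O:3].c1ccc(/[CH:9]=[CH:4]/[CH:1]=[CH2:8])nc1`

`O=[C:2]1[O:3][CH2:8][CH:1]=[CH:4][C@@H:9]1Cc1ccccc1>>O=[C:2]=[O:3].c1ccc(C/[CH:9]=[CH:4]/[CH:1]=[CH2:8])cc1`

Each of the two reactions drawn here, read from left to right, is a retro-hetero-Diels-Alder loss of carbon dioxide from a 3,6-dihydro-2-pyranone to a diene.

The one change between the two structures is the group on C9: a 2-pyridyl group in the 2-pyridyl member, a benzyl group in the benzyl member. Everything else in the two reactants is identical. Each is a six-membered cyclic ester with the ring atoms in the order C2, O3, C8, C1, C4, C9. C2 is the carbonyl carbon, O3 the ring oxygen, C8 a methylene, C1 and C4 the two carbons of the ring alkene, and C9 the carbon between that alkene and the carbonyl. In both members two bonds break, C9-C2 and C8-O3, and the ring comes apart. O3-C2 rises to a double bond. C9-C4 rises to a double bond, C1-C8 rises to a double bond, and C4-C1 drops to a single bond. The changed group sits directly on C9, an atom that loses a bond. In the 2-pyridyl member, C9 is joined to the ring carbon next to the pyridine nitrogen; in the benzyl member, a methylene stands between C9 and the phenyl ring. The products are carbon dioxide, built from C2, O3 and the carbonyl oxygen, and an open-chain diene running from C8 to C9, with the group still on C9 and the C9-C4 double bond drawn trans.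

Both levels are asked on one set of geometries, optimised at B3LYP-D3(BJ)/def2-SVP; two barriers that lie 1.0 kcal/mol or less apart count as too close to call; the zero of both barriers is the reactant at its lowest located minimum; the numbers compared are electronic energies in the gas phase.

At B3LYP-D3(BJ)/def2-SVP, the 2-pyridyl member has a barrier of 36.6 kcal/mol and the benzyl member one of 39.0 kcal/mol: the two lie 2.4 kcal/mol apart, and the 2-pyridyl member has the lower barrier.

At ωB97M-V/def2-TZVP the calculation gives 42.8 kcal/mol for the 2-pyridyl member and 44.4 kcal/mol for the benzyl member, a gap of 1.6 kcal/mol with the 2-pyridyl member as the lower.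

The change from B3LYP-D3(BJ)/def2-SVP to ωB97M-V/def2-TZVP moves the 2-pyridyl member's barrier by +6.2 kcal/mol and the benzyl member's by +5.4 kcal/mol; with its sign, as the benzyl member's barrier less the 2-pyridyl member's, the gap reads +2.4 kcal/mol and then +1.6 kcal/mol: a move of 0.8 kcal/mol.

With 387 pairs of 306 reactions of this class counted, 5.7 kcal/mol is the median size of a barrier's move and 0.6 kcal/mol that of a gap's; eight of ten gaps move by 1.3 kcal/mol or less; the order that is called at B3LYP-D3(BJ)/def2-SVP, in 267 pairs, stands at ωB97M-V/def2-TZVP in 226, is turned round in none and is too close to call in 41; this pair is one of those counted.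

Where a further pair of the class comes in, what the gap is at B3LYP-D3(BJ)/def2-SVP serves as the estimate at ωB97M-V/def2-TZVP, and 1.3 kcal/mol is what eight of ten keep within; the barriers themselves move at least twice as far: 5.7 kcal/mol in the median against 0.6 kcal/mol; what is counted is how the change of level carries through a pair, not the error of either level.

For this pair the gap's move is 0.8 kcal/mol: within the 1.3 kcal/mol of eight in ten; the 2-pyridyl member has the lower barrier at B3LYP-D3(BJ)/def2-SVP and at ωB97M-V/def2-TZVP alike: the order holds.

How often such an estimate holds was counted on some computed cases of the class; for further cases it may hold less often.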